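`CC(C)O[C:2]1=[CH:1][CH:4]=[C:7](C)[CH2:9][S:6](=O)(=O)[CH2:3]1>>CC(C)O[C:2](/[CH:1]=[CH:4]\[C:7](C)=[CH2:9])=[CH2:3].O=[S:6]=O`

`C[C:7]1=[CH:4][CH:1]=[C:2](c2cc(F)cc(F)c2)[CH2:3][S:6](=O)(=O)[CH2:9]1>>C[C:7](/[CH:4]=[CH:1]\[C:2](c1cc(F)cc(F)c1)=[CH2:3])=[CH2:9].O=[S:6]=O`

One class holds both reactions shown: taken from left to right as drawn, either one is a cheletropic loss of sulfur dioxide from a 2,7-dihydrothiepine 1,1-dioxide to a hexa-1,3,5-triene whose middle double bond is cis along the chain.

One swap separates the two structures: the isopropoxy member has an isopropoxy group on C2, and the 3,5-difluorophenyl member has a 3,5-difluorophenyl group there. On the left-hand side, each member is one molecule with a seven-membered ring of six carbons and one sulfur. Ring order: S6 with its two oxygens, methylene C3, C2, C1, C4, C7 with its methyl group, methylene C9, and back to S6. The ring double bonds are C2-C1 and C4-C7. On the right-hand side, each member gives two molecules: an open chain running C3, C2, C1, C4, C7, C9, and sulfur dioxide, which holds S6 and both its oxygens. The same changes apply to both members. C3-S6 and C9-S6 break, so the ring is open on both sides of S6. C3-C2, C1-C4 and C7-C9 each rise to a double bond. C2-C1 and C4-C7 each drop to a single bond. The changed group is bound to C2 through oxygen in the isopropoxy member and through a ring carbon in the 3,5-difluorophenyl member. So it sits on an atom whose own bonds change, and next to C3, which holds one of the broken bonds to S6. C9 is further off, across the ring. On the right-hand side the group is on the chain atom next to the methylene end C3, and C9 is the other end.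

The level B3LYP-D3(BJ)/def2-SVP and electronic energy are common to the four reaction energies; structures are not part of the comparison: reactants and products are the gas-phase ones in both media; a difference of 1.0 kcal/mol or less is too close to call; above that, the lower reaction energy is the more negative or less positive one; right-hand side less left-hand side, taken between the separate, relaxed molecules of the two sides: that is either member's reaction energy.

The isopropoxy member's reaction energy in the gas phase amounts to 21.0 kcal/mol, the 3,5-difluorophenyl member's to 22.1 kcal/mol, so that the isopropoxy member lies 1.1 kcal/mol lower.

In a conductor-like polarizable continuum model of acetonitrile the isopropoxy member shows a reaction energy of 23.6 kcal/mol, the 3,5-difluorophenyl member one of 24.7 kcal/mol; the isopropoxy member's reaction energy is the lower of the two, by 1.1 kcal/mol.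

The difference, the 3,5-difluorophenyl member's reaction energy less the isopropoxy member's, is itself a reaction energy: that of a formal exchange, the 3,5-difluorophenyl member's reaction run forwards and the isopropoxy member's run backwards.

The step from the gas phase to the conductor-like model of acetonitrile changes the reaction energy of the isopropoxy member by +2.6 kcal/mol and that of the 3,5-difluorophenyl member by +2.6 kcal/mol; the difference is +1.1 kcal/mol both times: unchanged to the tenth.

From 92 reactions of this class 128 pairs were formed and counted: by size, reaction energies shift by 3.0 kcal/mol in the median and differences change by 0.4 kcal/mol; eight in ten differences change by no more than 0.7 kcal/mol; for the 82 pairs that can be ranked in the gas phase, the ranking in the conductor-like model of acetonitrile is the same in 70, reversed in none and too close to call in 12; this pair is part of that count.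

In the case of one more pair from this class, the difference in the gas phase serves as the estimate in the conductor-like model of acetonitrile, to within 0.7 kcal/mol eight times out of ten; the lower member stays the lower in 70 of 82 pairs that can be ranked; one reaction energy alone shifts by 3.0 kcal/mol in the median, at least double the 0.4 kcal/mol of a difference; agreement between the two settings is counted; the accuracy of the continuum model is a separate matter.

The rule holds exactly here: the difference is the same to the tenth at both settings; the isopropoxy member stays the lower member, in the gas phase and in the conductor-like model of acetonitrile.

How often such an estimate holds was counted on some computed cases of the class; for further cases it may hold less often.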